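The nitrone `C/[CH:8]=[N+:2](/C)[O-:6]` carries a methyl group on its carbon C8 and a second methyl group on N2, and its oxygen O6 is the formally negative end, bonded to the formally positive N2. The alkyne `c1cc(C[C:7]#[CH:5])co1` has two distinct ends. C5 bears a hydrogen, and C7 bears a methylene group that links it to a furan ring. The furan ring takes no part in the bond changes and stays attached through that methylene group to C7 in each product.

The two ends of the nitrone can meet the two ends of the alkyne in two ways. The substituted carbon at oxygen path is drawn as `C/[CH:8]=[N+:2](/C)[O-:6].c1cc(C[C:7]#[CH:5])co1>>C[C@H:8]1[N:2](C)[O:6][C:7](Cc2ccoc2)=[CH:5]1`; here C8-C5 and O6-C7 form, and the product `C[C@@H:8]1[CH:5]=[C:7](Cc2ccoc2)[O:6][N:2]1C` has the furylmethyl group on the ring carbon bonded to O6. The substituted carbon at carbon path is drawn as `C/[CH:8]=[N+:2](/C)[O-:6].c1cc(C[C:7]#[CH:5])co1>>C[C@H:8]1[N:2](C)[O:6][CH:5]=[C:7]1Cc1ccoc1`; here C8-C7 and O6-C5 form, and the product `C[C@@H:8]1[C:7](Cc2ccoc2)=[CH:5][O:6][N:2]1C` has the furylmethyl group on the ring carbon bonded to C8. In both products C8-N2 drops to a single bond, the triple bond of the alkyne becomes a double bond, and C8 is a ring carbon bearing a hydrogen and a methyl group. Both products contain a ring of five atoms.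

From the structures alone, two arguments would point the same way. The forecaster reasoned that O6 would be the slender end of the dipole and C8 the encumbered one. Pairing C8 with C5 should keep the methyl group on C8 away from the furylmethyl group on C7. The other pairing would bring those two groups close. The forecaster thought that the alkyne would act as a mildly electron-rich partner. The forecaster argued that its occupied orbital would have the larger lobe on C5 and that the empty orbital of the nitrone would have the larger lobe on C8. That overlap should again pair C8 with C5 and O6 with C7. The forecaster expected that the substituted carbon at oxygen path would have the lower barrier. The forecaster reasoned that the gap would stay within bounds because neither partner would be strongly polarized.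

Energies now enter. Energies are given in electronic energy at ωB97M-V/def2-TZVP//B3LYP-D3(BJ)/def2-SVP in the gas phase and a barrier is counted from the separated molecules, unless something else is named. The blind forecast that the substituted carbon at oxygen path would have the lower barrier holds: the barrier in electronic energy above the separated molecules at ωB97M-V/def2-TZVP//B3LYP-D3(BJ)/def2-SVP in the gas phase on the substituted carbon at carbon path, 14.5 kcal/mol, is higher than that on the substituted carbon at oxygen path, 13.3 kcal/mol. On the size of the separation, the blind forecast of 2.5 kcal/mol for the gap by which the substituted carbon at oxygen path would lie below the other, both barriers taken in electronic energy above the separated molecules at ωB97M-V/def2-TZVP//B3LYP-D3(BJ)/def2-SVP in the gas phase, came out 1.3 kcal/mol too large, which counts as a hit. The substituted carbon at oxygen path is favoured over the substituted carbon at carbon path, of the paths computed. In the calculation, the barrier in electronic energy above the separated molecules at ωB97M-V/def2-TZVP//B3LYP-D3(BJ)/def2-SVP in the gas phase of the substituted carbon at oxygen path lies 1.2 kcal/mol below that of the substituted carbon at carbon path. For comparison, the barrier in electronic energy above the separated molecules at B3LYP-D3(BJ)/def2-SVP in the gas phase on the substituted carbon at oxygen path, 7.5 kcal/mol, is lower than that on the substituted carbon at carbon path, 9.1 kcal/mol. Between the two product rings, the reaction energy in electronic energy between the separate, relaxed molecules of the two sides at ωB97M-V/def2-TZVP//B3LYP-D3(BJ)/def2-SVP in the gas phase on the substituted carbon at oxygen path, -51.4 kcal/mol, is lower than that on the substituted carbon at carbon path, -49.0 kcal/mol.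

Each path passes through a transition state in which the reacting atoms form a ring of five atoms, and each has one carbon-carbon and one carbon-oxygen bond to make. By bond order is meant the Wiberg bond order in the IAO basis, by charge the IAO charge, at B3LYP-D3(BJ)/def2-SVP. How far have these bonds come at the saddle points? The transition state is early in both paths. C8-C5 has covered 35% of the way to its product bond order at the transition state of the substituted carbon at oxygen path, and O6-C7 has covered 27% of the way to its product bond order. C8-C7 has covered 34% of the way to its product bond order at the transition state of the substituted carbon at carbon path, and O6-C5 has covered 31% of the way to its product bond order. At the transition state of the substituted carbon at carbon path, C8-C7 and O6-C5 are about equally far along.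

The ends of the dipole remain to be compared. At the carbon end, the charge on C8 at the transition state of the substituted carbon at carbon path, -0.03 e, and that at the transition state of the substituted carbon at oxygen path, -0.01 e, are about the same. At the oxygen end, the charge on O6 at the transition state of the substituted carbon at oxygen path, -0.47 e, is more negative than that at the transition state of the substituted carbon at carbon path, -0.43 e. Does the charge on O6 at the transition state go along with the barrier in this pair? In this pair the lower barrier in electronic energy above the separated molecules at ωB97M-V/def2-TZVP//B3LYP-D3(BJ)/def2-SVP in the gas phase goes with the more negative charge on O6 at the transition state.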